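The step reads as follows: `[Pd+:5]<-1([CH2:1][CH2:3]c2cc3n(C(C)C)cc(c(c3cc2F)=O)C(OCC)=O)<-[P:4](c2ccccc2[P:6]1(C)C)(C)C>>[PdH+:5]<-1<-2(<-[CH2:1]=[CH:3]2c2c(cc3c(n(C(C)C)cc(C(OCC)=O)c3=O)c2)F)<-[P:6](C)(c2c([P:4]1(C)C)cccc2)C`. From the ethyl ester, the walk crosses the quinolone ring system, whose nitrogen bears an isopropyl group and whose ketone sits beside the ester. The benzene ring of that system carries a fluorine on the carbon next to the one that bears C3. C3 holds H3 and is bonded to C1, and C1 is bonded to Pd5, which also holds P4 and P6. An arrow in the drawing shows a ligand atom that lends electrons to the metal, and neighbouring carbons with arrows are held side-on as one unit. The ligands on Pd5 at the start include bis(dimethylphosphino)benzene. The drawing omits it, but at the start H3 and C3 are already held by Pd5, an agostic contact. The step is the loss of a beta hydrogen from a cationic palladium alkyl to the metal. By the drawing, Pd5-H3 forms, and C3-H3 breaks; C3 joins Pd5 as part of the bound alkene. The source of both energies and geometries is OrbMol v2, a neural network potential. On Pd5, C1 lies opposite P4 at the start and the former H3 opposite P6 at the end; rearranged forms were not examined.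

The forecaster, given the drawing, the kind of step and a note on the starting form but no number, judged the start to be already far along the path, a beta-agostic alkyl whose stretched C3-H3 bond donated into the vacant site opposite the second phosphorus. It reasoned that the step needed no ring closure or ligand loss, only a slide of H3 onto the metal while C1 and C3 rotated into a side-on alkene. The positive charge kept the metal electrophilic and the rigid chelate held a square arrangement, which left little reorganisation and pointed to a small barrier. The aryl on C3 promised some help through conjugation in the styrene-like alkene, and its electron-poor character made the agostic donor weak, leaving the start without strong stabilisation, while the ortho fluorine seemed to add only minor crowding. Hydride opposite a phosphorus looked unfavourable, and the alkene on an electron-poor cationic metal received limited back-donation, which left the agostic form slightly lower and the hydride alkene complex somewhat uphill. The saddle then had to sit only a little above the product, making it late. At that saddle the forecaster pictured Pd5-H3 as nearly a full hydride bond and C3-H3 as well stretched.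

OrbMol v2 imitates ωB97M-V/def2-TZVPD; a small network trained at this level on like steps corrected its electronic energies. The complex is a singly charged cation, treated without a counterion. Barriers start from the starting form, as gas-phase electronic energy. The path crosses a saddle point 4.8 kcal/mol above the start. The path was traced from one initial conformer. The step ends 1.3 kcal/mol above its start. Zero-point energy is left out of the electronic energies, and a hydrogen moves in this step. The forecast of 5.0 kcal/mol for the barrier came out 0.2 kcal/mol too high. On the end minus the start the forecaster said 3.5 kcal/mol, which is 2.2 kcal/mol too high. At the transition state Pd5-H3 is 1.60 Å, after the step 1.58 Å. The guess of 1.60 Å for Pd5-H3 in the transition state met the computed value. Before the step C3-H3 is 1.18 Å, at the transition state 1.69 Å. For C3-H3 at the transition state the guess was 1.47 Å, 0.22 Å too short. Pd5-C3 is 2.35 Å before the step and 2.28 Å in the transition state. Before the step Pd5-C1 is 2.03 Å, at the transition state 2.15 Å, after the step 2.30 Å. C1-C3 is 1.50 Å before the step, 1.41 Å at the transition state and 1.36 Å after the step. Pd5-P6 moves from 2.23 Å through 2.30 Å at the saddle point to 2.34 Å. Pd5-P4 is 2.34 Å before the step, 2.27 Å at the transition state and 2.23 Å after the step.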